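`C[c:5]1[n:10][n:11][cH:6][n:3][n:8]1.C[CH:9]=[CH2:7]>>C[C@:5]12[N:10]=[N:11][C@H:6]([N:3]=[N:8]1)[CH2:7][C@@H:9]2C`

`C[c:5]1[n:10][n:11][cH:6][n:3][n:8]1.O=[N+]([O-])[CH:9]=[CH2:7]>>C[C@:5]12[N:10]=[N:11][C@H:6]([N:3]=[N:8]1)[CH2:7][C@@H:9]2[N+](=O)[O-]`

The two reactions shown share their class: either one, taken from left to right as drawn, is a Diels-Alder reaction of an azine with an alkene or allene.

Both reactions start from the same six-membered ring of four nitrogens and two carbons, with a methyl group on C5 and a hydrogen on C6. Its partner in each case is an alkene, C9 double-bonded to C7, with C7 as a methylene end. In the methyl member the alkene carries a methyl group on C9; in the nitro member it carries a nitro group on that same carbon. That group is the one change between the members. The right-hand side of each reaction is a single bridged molecule that holds every atom of the left-hand side. Two bonds form, C5-C9 and C6-C7. C9-C7 drops to a single bond and now makes a two-carbon bridge across C5 and C6. In the old ring, C5-N8, C5-N10, N3-C6 and N11-C6 drop to single bonds, and N8-N3 and N10-N11 rise to double bonds. No link between two atoms is gone. The changed group sits directly on C9 on both sides, on an atom whose bonds change, and on the right-hand side that carbon is bonded to C5 and C7.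

The four reaction energies are electronic energies, computed for the gas phase; one definition serves both members: right-hand side less left-hand side, taken between the separate, relaxed molecules of the two sides; the four numbers rest on the structures optimised at B3LYP-D3(BJ)/def2-SVP; reaction energies are ranked with their signs, the more negative being the lower, and not ranked at 1.0 kcal/mol or less apart.

The methyl member's reaction energy at B3LYP/def2-SVP amounts to -13.9 kcal/mol, the nitro member's to -12.1 kcal/mol: a difference of 1.8 kcal/mol, and the methyl member lies lower.

The methyl member has a reaction energy of -22.6 kcal/mol at B3LYP-D3(BJ)/def2-SVP, the nitro member one of -21.1 kcal/mol: a difference of 1.5 kcal/mol, and the methyl member lies lower.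

On paper, the nitro member's reaction forwards and the methyl member's backwards add up to an exchange, whose energy is the nitro member's reaction energy less the methyl member's.

Between B3LYP/def2-SVP and B3LYP-D3(BJ)/def2-SVP the shifts in reaction energy are -8.7 kcal/mol for the methyl member, -9.0 kcal/mol for the nitro member; the difference was +1.8 kcal/mol and becomes +1.5 kcal/mol: a change of 0.3 kcal/mol.

For this class the count runs over 319 pairs, which draw on 277 reactions: this change of level shifts a reaction energy by 10.3 kcal/mol and the difference within a pair by 1.0 kcal/mol, median sizes; in eight pairs out of ten the difference changes by at most 2.0 kcal/mol; of 261 pairs with a lower member at B3LYP/def2-SVP, that member is still the lower at B3LYP-D3(BJ)/def2-SVP in 209, the other one in 1, and the call is too close in 51; the pairs counted for the class include this pair.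

In the case of one more pair from this class, the difference at B3LYP-D3(BJ)/def2-SVP can be put equal to the one at B3LYP/def2-SVP, a rule that is off by 2.0 kcal/mol or less eight times out of ten; of the 261 ranked pairs the ranking survives in 209; a difference changes by 1.0 kcal/mol in the median, a reaction energy on its own shifts by 10.3 kcal/mol: at least twice as much; whether either level is right in itself, these counts do not say.

This pair: a change of 0.3 kcal/mol in the difference, within the 2.0 kcal/mol that covers eight pairs in ten; and the methyl member keeps the lower reaction energy from B3LYP/def2-SVP to B3LYP-D3(BJ)/def2-SVP.

How often such an estimate holds was counted on some computed cases of the class; for further cases it may hold less often.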